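In `C[SiH:4](C)[CH2:3]/[CH:1]=[CH:7]/c1ccccc1Cl>>C[SiH:4](C)[C@@H:7](c1ccccc1Cl)[CH:1]=[CH2:3]`, which of the two bonds at Si4 changes first on the way from one end of the path to the other?

The step drawn here, read from left to right, is a 1,3-silyl shift of an allylsilane.

On the left, Si4 carries two methyl groups and a hydrogen and is bonded to the methylene carbon C3. C3 is joined to C1, and C1-C7 is drawn double, with a chlorophenyl ring on C7. On the right, Si4 is bonded to C7, which keeps the ring, and C3 is a methylene end. Si4-C7 forms and Si4-C3 breaks in the same step. C1-C7 drops to a single bond, and C3-C1 rises to a double bond.

Three questions are open. How far is silicon from each carbon at the saddle point? Does one silicon-carbon bond run ahead of the other? Which carbon takes on negative charge?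

The optimised saddle point has lengths of 2.40 Å for Si4-C7 and 2.48 Å for Si4-C3 at the transition state. The bonds at the two ends of the path appear as Si4-C3 measuring 1.91 Å at the reactant end of the path and Si4-C7 measuring 1.93 Å at the product end of the path.

The charges are IAO charges and the bond orders are of Wiberg's kind, in the IAO basis, at B3LYP-D3(BJ)/def2-SVP. At the saddle point, the calculation finds Si4-C7 with a bond order of 0.21 at the transition state and Si4-C3 with a bond order of 0.19. Along the three-carbon chain, the same structure has C3-C1 with a bond order of 1.35 and C1-C7 with a bond order of 1.22. Si4-C3 has made 81% of its change in bond order, whereas Si4-C7 has made 23% of its change in bond order. Along the path Si4-C3 changes before Si4-C7. The two forming and breaking bonds have made 52% of their change in bond order on average at the transition state, and the saddle point is central. The path has a single stage.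

The receiving carbon comes next: the path runs from a charge of -0.17 e on C7 at the reactant end of the path to a charge of -0.28 e on C7 at the transition state. For the carbon that silicon leaves, the comparison runs from a charge of -0.52 e on C3 at the reactant end of the path to a charge of -0.42 e on C3 at the transition state.

How high is the climb to this saddle point? What follows is free energy (harmonic, 1 atm) at ωB97M-V/def2-TZVP on geometries from B3LYP-D3(BJ)/def2-SVP in the gas phase wherever nothing else is named, with each barrier counted from the minimum at the reactant end of the path. The computed climb is a barrier in free energy (harmonic, 1 atm) above the minimum at the reactant end of the path at ωB97M-V/def2-TZVP//B3LYP-D3(BJ)/def2-SVP in the gas phase that comes to 47.2 kcal/mol.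

Does a continuum medium change the height? Going from the gas phase to a conductor-like polarizable continuum model of acetonitrile at B3LYP-D3(BJ)/def2-SVP, in electronic energy, lowers the barrier, counted from the reactant at its lowest located minimum, by 1.2 kcal/mol.

Where does the step end? At its close stands a reaction energy of 4.0 kcal/mol in free energy (harmonic, 1 atm) between the minima at the two ends of the path at ωB97M-V/def2-TZVP//B3LYP-D3(BJ)/def2-SVP in the gas phase.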